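How high is the barrier of this step, and how far does the number differ from level to level on one set of optimised structures?

The ring in which the bonds change holds five atoms at the saddle point, and the reaction as drawn shows which atoms they are: `C/[N+:5]([O-:2])=[CH:1]/C1CC1.FC[C:9]#[CH:7]>>C[N:5]1[O:2][C:9](CF)=[CH:7][C@@H:1]1C1CC1`. As drawn, from left to right, this step is a 1,3-dipolar cycloaddition of a nitrone to an alkyne. Reading the labels, C1 carries the cyclopropyl ring and is doubly bonded to N5. N5 carries a methyl group and a formal positive charge, and it is bonded to O2, which has a formal negative charge. C7 is the terminal alkyne carbon, and C9 carries the fluoromethyl group. The new bonds are C1-C7 and O2-C9. C1-N5 drops to a single bond, and C7-C9, drawn triple on the left, is drawn double in the product.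

The saddle point and the minima on both sides were optimised at B3LYP-D3(BJ)/def2-SVP in gas phase, and every other level is a single point on those geometries. What barrier does each level give for this saddle point? What reaction energy goes with it?

Unless something else is named, barriers are counted from the separated molecules and given in electronic energy, in the gas phase, at B3LYP-D3(BJ)/def2-SVP. The starting point in the calculation is a barrier of 5.4 kcal/mol above the separated molecules, in electronic energy at B3LYP-D3(BJ)/def2-SVP in the gas phase. Beside it stands a reaction energy of -51.7 kcal/mol between the separate, relaxed molecules of the two sides, in electronic energy at B3LYP-D3(BJ)/def2-SVP in the gas phase.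

Now comes a different functional with the same basis set. On the same geometries the calculation gives a barrier of 7.7 kcal/mol above the separated molecules, in electronic energy at ωB97X-D/def2-SVP//B3LYP-D3(BJ)/def2-SVP in the gas phase, and the step has a reaction energy of -57.5 kcal/mol between the separate, relaxed molecules of the two sides, in electronic energy at ωB97X-D/def2-SVP//B3LYP-D3(BJ)/def2-SVP in the gas phase. In electronic energy in the gas phase, the change from B3LYP-D3(BJ)/def2-SVP to ωB97X-D/def2-SVP//B3LYP-D3(BJ)/def2-SVP raises the barrier, counted from the separated molecules, by 2.3 kcal/mol.

The next level keeps that functional and changes the basis set. Here the step has a barrier of 11.0 kcal/mol above the separated molecules, in electronic energy at ωB97X-D/6-311+G(d,p)//B3LYP-D3(BJ)/def2-SVP in the gas phase, together with a reaction energy of -49.7 kcal/mol between the separate, relaxed molecules of the two sides, in electronic energy at ωB97X-D/6-311+G(d,p)//B3LYP-D3(BJ)/def2-SVP in the gas phase. In electronic energy in the gas phase, the change from B3LYP-D3(BJ)/def2-SVP to ωB97X-D/6-311+G(d,p)//B3LYP-D3(BJ)/def2-SVP raises the barrier, counted from the separated molecules, by 5.6 kcal/mol.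

Then the functional changes again, with the basis set just used. On those geometries the step has a barrier of 9.6 kcal/mol above the separated molecules, in electronic energy at M06-2X/6-311+G(d,p)//B3LYP-D3(BJ)/def2-SVP in the gas phase, and with it a reaction energy of -51.0 kcal/mol between the separate, relaxed molecules of the two sides, in electronic energy at M06-2X/6-311+G(d,p)//B3LYP-D3(BJ)/def2-SVP in the gas phase. In electronic energy in the gas phase, the change from B3LYP-D3(BJ)/def2-SVP to M06-2X/6-311+G(d,p)//B3LYP-D3(BJ)/def2-SVP raises the barrier, counted from the separated molecules, by 4.2 kcal/mol.

The remaining level keeps this functional and takes another basis set. It gives a barrier of 11.6 kcal/mol above the separated molecules, in electronic energy at M06-2X/def2-TZVP//B3LYP-D3(BJ)/def2-SVP in the gas phase, and with it a reaction energy of -49.5 kcal/mol between the separate, relaxed molecules of the two sides, in electronic energy at M06-2X/def2-TZVP//B3LYP-D3(BJ)/def2-SVP in the gas phase. In electronic energy in the gas phase, the change from B3LYP-D3(BJ)/def2-SVP to M06-2X/def2-TZVP//B3LYP-D3(BJ)/def2-SVP raises the barrier, counted from the separated molecules, by 6.2 kcal/mol.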